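`C[S@:8]([CH2:2][CH:1]=[CH2:5])=[N:6]S(=O)(=O)c1cccnc1`

A: Start at sulfur. S8 carries a methyl group, N6 and the allyl chain, whose methylene end C2 is bonded directly to S8.

B: And next to the reacting atoms?

A: C1 stands next to C2 and is joined to the terminal carbon C5 by the drawn double bond. N6 is double-bonded to S8 and carries a sulfonyl group that bears a pyridine ring. The step as drawn: `C[S@:8]([CH2:2][CH:1]=[CH2:5])=[N:6]S(=O)(=O)c1cccnc1>>C[S:8][N:6](S(=O)(=O)c1cccnc1)[CH2:5][CH:1]=[CH2:2]`. As drawn, from left to right, this step is a [2,3] rearrangement of an allyl sulfilimine to an N-allyl sulfenamide.

B: Which bonds change?

A: C5-N6 forms and C2-S8 breaks, while C1-C2 rises to a double bond and C5-C1 and N6-S8 drop to single bonds.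

B: What would one expect from the structures alone?

A: The forecaster reasoned that the step would be concerted and pericyclic with no intermediate, so the path should run in one stage. The forecaster argued that a weak sulfur-nitrogen π bond would give way to a robust carbon-nitrogen bond. It concluded that the step would be strongly downhill, so the transition state should be early.

B: And the order of the two bond changes?

A: The forecaster judged cleavage at sulfur to be the easier motion for a long and soft carbon-sulfur bond. C2-S8 should then change before C5-N6.

B: What about the height of the barrier?

A: The forecaster assumed that the sulfonyl group on N6 would activate the step. It reasoned that the functional would tend to underestimate the barrier.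

B: Then let us follow the path. What are the terms?

A: Unless the sentence names something else, read every energy as electronic energy at B3LYP-D3(BJ)/def2-SVP in the gas phase and every barrier as measured from the minimum at the reactant end of the path. The bond orders are of Wiberg's kind, in the IAO basis.

B: Where does the transition state lie?

A: The transition state is reached at 45% of the stretch of the path in which the bonds change. Look at C5-N6 and C2-S8 there: once 45% of the stretch of the path in which the bonds change lies behind, the electronic energy at B3LYP-D3(BJ)/def2-SVP in the gas phase has come to 15.0 kcal/mol above the minimum at the reactant end of the path; C5-N6 measures 2.40 Å (bond order 0.24), C2-S8 measures 2.42 Å (0.41).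

B: How high is the barrier?

A: The calculation gives a barrier of 25.5 kcal/mol in electronic energy above the minimum at the reactant end of the path at ωB97M-V/def2-TZVP//B3LYP-D3(BJ)/def2-SVP in the gas phase. The path itself shows a barrier of 15.0 kcal/mol in electronic energy above the minimum at the reactant end of the path at B3LYP-D3(BJ)/def2-SVP in the gas phase. The blind forecast of 14.0 kcal/mol for the barrier in electronic energy above the minimum at the reactant end of the path at B3LYP-D3(BJ)/def2-SVP in the gas phase turned out 1.0 kcal/mol too low, which counts as a hit. For the position of the transition state, the blind forecast that the transition state would be early holds: judged by how far the bond changes have come at the transition state, 38% on average (under 40% early, over 60% late), the transition state is early; the per cent of the stretch says where it lies on the way, which is another measure.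

B: Do the two bonds change together or one after the other?

A: The blind forecast that C2-S8 would change before C5-N6 along the path holds: along the path C5-N6 lags behind C2-S8. C2-S8 reaches half of its change at 44% of the stretch of the path in which the bonds change, and C5-N6 reaches half of its change at 66% of that stretch.

B: And the shape of the whole path?

A: The blind forecast that the path would run in one stage holds: the path has a single stage.

B: What do C5-N6 and C2-S8 look like beyond the transition state?

A: Take both once more: once 98% of the stretch of the path in which the bonds change lies behind, the electronic energy at B3LYP-D3(BJ)/def2-SVP in the gas phase has come to 6.3 kcal/mol below the minimum at the reactant end of the path; C5-N6 measures 1.58 Å (bond order 0.89), C2-S8 measures 2.86 Å (0.04). At 98% of that stretch the path is not yet at its end: the energy there lies 17.6 kcal/mol above the minimum at the product end of the path. The whole step shows a reaction energy of -23.9 kcal/mol in electronic energy between the minima at the two ends of the path at B3LYP-D3(BJ)/def2-SVP in the gas phase. Oxidised sulfur needs a larger basis than def2-SVP. This step's reaction energy is better taken from ωB97M-V/def2-TZVP, which on the same geometries gives -16.3 kcal/mol.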